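Let us begin with what the forecaster has in front of it, and what it lacks. It has the two drawn structures, the list of bonds that change, and the method. It has none of the computed numbers. We put the reactant on the board, `C[c:4]1[n:8][nH:6][c:1]([C:5]#N)[cH:9]1`, and beside it the product, `C[C:4]1=[N:8][NH+:6]=[C-:1][CH:9]1[C:5]#N`.

What can we read from these drawings ourselves? The reactant is a five-membered ring with two adjacent nitrogens, N8 and N6, and N6 carries a hydrogen. C4 bears a methyl group, C1 bears the cyano group through C5, and C9 between them bears a hydrogen. In the product the cyano carbon sits on C9. So C1-C5 breaks and C9-C5 forms. The hydrogen stays on C9, which now has four single bonds. C1 is left with a formal negative charge and N6 with a formal positive one. C5, C1 and C9 are the reacting atoms, and they close a ring of three atoms at the saddle point.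

Now the forecaster's line of thought. The forecaster pictured the cyano carbon sliding over the edge between the two ring carbons, partly bonded to both. It reasoned that the product gives up the cyclic conjugation of the reactant, and that it separates charge with no medium around it to help. The forecaster thought the cyano group a reasonable migrating group, but it judged this a small consolation. The reaction should therefore cost a great deal of energy, and the barrier was expected to lie above that of an ordinary rearrangement of this kind. The forecaster argued that a product lying so high should give a late transition state. It expected both partial bonds to be long, and it expected the forming bond to be the shorter of the two.

We turn to the calculation, geometry before energy. The optimised saddle point has C9-C5 at 1.59 Å at the transition state. For this new bond, the forecast of 1.80 Å for C9-C5 came out 0.21 Å too long. The bond at the product end gives us a reference for it, with C9-C5 at 1.46 Å at the product end of the path. Then the old bond. It starts with C1-C5 at 1.42 Å at the reactant end of the path, and at the saddle point we find C1-C5 at 1.70 Å at the transition state. The forecast of 2.05 Å for C1-C5 came out 0.35 Å too long.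

Next we ask how high the saddle point lies. A word on conventions: unless something else is named, an energy here is an electronic energy at B3LYP-D3(BJ)/def2-SVP in the gas phase, and a barrier is counted from the minimum at the reactant end of the path. The path ends at the product with a reaction energy of 57.2 kcal/mol in electronic energy between the minima at the two ends of the path at B3LYP-D3(BJ)/def2-SVP in the gas phase. The climb itself comes out as a barrier in electronic energy above the minimum at the reactant end of the path at B3LYP-D3(BJ)/def2-SVP in the gas phase that comes to 81.0 kcal/mol. On that height, the blind forecast of 62.0 kcal/mol for the barrier in electronic energy above the minimum at the reactant end of the path at B3LYP-D3(BJ)/def2-SVP in the gas phase came out 19.0 kcal/mol too low.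

What remains is where on the path the saddle point stands, and for that we need bond orders. Here charges are IAO charges and bond orders are Wiberg bond orders in the IAO basis. In these terms, C9-C5 has made 70% of its change in bond order at the transition state, and C1-C5 has made 50% of its change in bond order. We write the mean beneath them: on average the two forming and breaking bonds stand at 60% of their change in bond order. As to the position of the saddle point, the blind forecast that the transition state would be late does not hold: this is a central transition state.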